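Let us put the step on the board: `c1([C@H]2c3c4c([n:8]ccc4-c4c(N2)cccc4)[nH]c3)cc(c(O)cc1)Br.c1([CH2:1][Br:9])ccc(cc1)F>>c12ccccc1N[C@H](c1c[nH]c3c1c-2cc[n+:8]3[CH2:1]c1ccc(cc1)F)c1cc(c(O)cc1)Br.[Br-:9]`. N8 is a ring nitrogen that bears no hydrogen. One carbon next to N8 also carries a second ring nitrogen, and the other carbon next to it carries a hydrogen. That second nitrogen bears a hydrogen of its own and belongs to a five-membered ring. C1 is a methylene carbon, with Br9 on one side and a benzene ring on the other, and that ring has fluorine para to C1. We read off that N8-C1 forms and C1-Br9 breaks. In the product N8 bears a positive formal charge and Br9 stands as bromide. The drawing shows a halide displacement at carbon by a pyridine-type ring nitrogen. How high is the barrier for this step? What becomes of that figure when the kind of energy changes, and what becomes of it when the zero of the count moves? We need an energy now, and here is our convention: the zero is the separated molecules, in gas-phase electronic energy, where nothing else is named. The source of both geometries and energies is OrbMol v2, which is a neural network potential. For the step as drawn we have a barrier of 23.4 kcal/mol in electronic energy above the isolated molecules. The next kind of energy on our board is free energy with low modes after Grimme, where each vibration's entropy lies between that of a harmonic oscillator and that of a free rotor, the softer vibrations closer to the rotor, while zero-point energy and enthalpy stay harmonic. The barrier measured from the separated molecules grows by 14.6 kcal/mol when free energy (298 K, 1 atm, Grimme's treatment of low modes) takes the place of electronic energy. As one figure, the step then carries a barrier of 38.0 kcal/mol in free energy above the separate molecules. Now the zero of the count: do we take the two molecules apart from each other, or the two partners held together at the reactant side? For the second choice the computation finds a barrier of 33.8 kcal/mol in electronic energy above the complex of the two partners. The electronic barrier is 10.4 kcal/mol higher from the two partners' complex than from the separate molecules. The same saddle point, in the other kind of energy, stands at a barrier of 33.9 kcal/mol in free energy above the two partners' complex. The barrier rests on one initial conformer. The potential stands in for ωB97M-V in def2-TZVPD.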